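`CC(=O)N[c:5]1o[cH:6][cH:3][cH:9]1.N#C/[CH:2]=[CH:7]/C#N`

The group on C5 is the one change on our board: acetamido in `CC(=O)Nc1ccco1`, ethyl in `CCc1ccco1`. Nothing else differs, and the partner in both reactions is `N#C/C=C/C#N`. Let us write out the acetamido reaction, `CC(=O)N[c:5]1o[cH:6][cH:3][cH:9]1.N#C/[CH:2]=[CH:7]/C#N>>CC(=O)N[C@:5]12O[C@H:6]([CH:3]=[CH:9]1)[C@H:7](C#N)[C@H:2]2C#N`, and read it. Two bonds form, C5-C2 and C6-C7, and C9-C3 rises to a double bond, while C2-C7, C5-C9 and C6-C3 drop to single bonds. The varied group stands directly on C5, an atom that gains a bond. C6, the other ring atom that gains one, lies across the ring oxygen from it.

That leaves us with some open questions. How high is each barrier? What happens at each of the two new bonds? What charge sits on the reacting carbons?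

For the energies, the level is ωB97M-V/def2-TZVP//B3LYP-D3(BJ)/def2-SVP in the gas phase and the energies are given in electronic energy, unless something else is named; a barrier is counted from the separated molecules. In the calculation, from the ethyl member to the acetamido member the barrier in electronic energy above the separated molecules at ωB97M-V/def2-TZVP//B3LYP-D3(BJ)/def2-SVP in the gas phase goes down by 4.5 kcal/mol, from 12.7 kcal/mol to 8.2 kcal/mol.

Now we turn to the two transition states, where the reacting atoms form a ring of six atoms in each member. For what comes next, charges are IAO charges and bond orders are Wiberg bond orders in the IAO basis, at B3LYP-D3(BJ)/def2-SVP. We begin with the new bond at the atom that carries the group: C5-C2 at the transition state of the ethyl member, 2.25 Å, is shorter than that bond at the transition state of the acetamido member, 2.53 Å. Then we take the other new bond: C6-C7 at the transition state of the ethyl member, 1.98 Å, is longer than that bond at the transition state of the acetamido member, 1.81 Å. Next we compare the two bonds within one structure at a time. Within the acetamido member, C6-C7 at the transition state of the acetamido member, 1.81 Å, is shorter than C5-C2, 2.53 Å, and at the transition state of the acetamido member, C5-C2 is less advanced than C6-C7. For the ethyl member, C6-C7 at the transition state of the ethyl member, 1.98 Å, is shorter than C5-C2, 2.25 Å. Where along the path do these structures stand? The transition state is central in both members.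

Let us write the charges beside each other, one bond at a time. At the ends of C5-C2, the charge on C5 at the transition state of the acetamido member, 0.35 e, is more positive than that at the transition state of the ethyl member, 0.24 e, and the charge on C2 at the transition state of the ethyl member, -0.22 e, is more positive than that at the transition state of the acetamido member, -0.29 e. At the ends of C6-C7, the charge on C6 at the transition state of the ethyl member, 0.07 e, and that at the transition state of the acetamido member, 0.07 e, are about the same, and the charge on C7 at the transition state of the acetamido member, -0.14 e, is more positive than that at the transition state of the ethyl member, -0.17 e.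

Where does the step end? The optimised structures give the reaction energy in electronic energy between the separate, relaxed molecules of the two sides at ωB97M-V/def2-TZVP//B3LYP-D3(BJ)/def2-SVP in the gas phase for the ethyl member, -16.8 kcal/mol, is higher than that for the acetamido member, -18.3 kcal/mol.

A second pair of barriers belongs on the board: the barrier in electronic energy above the separated molecules at B3LYP-D3(BJ)/def2-SVP in the gas phase for the acetamido member, 4.8 kcal/mol, is lower than that for the ethyl member, 10.8 kcal/mol.

Does the barrier go along with the C5-C2 distance in this pair?

In this pair the lower barrier in electronic energy above the separated molecules at ωB97M-V/def2-TZVP//B3LYP-D3(BJ)/def2-SVP in the gas phase goes with the longer C5-C2 distance at the transition state.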